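On the board we draw `Br[C:9]1=[CH:8][CH:3]=[CH:7][C@@H:5]1[SiH3:4]>>Br[C:9]1=[CH:5][C@@H:7]([SiH3:4])[CH:3]=[CH:8]1`, and the bonds to name are Si4-C5, which breaks, and Si4-C7, which forms. Each side of the arrow holds a five-membered carbon ring. The silyl group stands on C5 in the reactant and on C7 in the product, and C5 and C7 are direct neighbours. The bromine stays on C9. Around the ring, C5-C9 rises to a double bond and C3-C8 rises to a double bond, while C7-C3 drops to a single bond and C8-C9 drops to a single bond.

The step drawn here, read from left to right, is a [1,5]-sigmatropic shift of a silyl group around a cyclopentadiene ring.

We work with one set of geometries: the saddle point and the minima on both sides are optimised at B3LYP-D3(BJ)/def2-SVP, and each other level is a single point on those structures. How high is the barrier at the geometry's own level, and where do the two sides lie against each other? What does each other level give for this saddle point, and how far does that number differ from the first one?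

What follows is electronic energy at B3LYP-D3(BJ)/def2-SVP in the gas phase wherever nothing else is named, with each barrier counted from the reactant at its lowest located minimum. For the step as drawn, the calculation gives a barrier of 15.0 kcal/mol in electronic energy above the reactant at its lowest located minimum at B3LYP-D3(BJ)/def2-SVP in the gas phase. The two sides come out with a 0.5 kcal/mol reaction energy in electronic energy between the separate, relaxed molecules of the two sides at B3LYP-D3(BJ)/def2-SVP in the gas phase.

We start with the two single points that share a basis set. The first of them yields a barrier of 14.4 kcal/mol in electronic energy above the reactant at its lowest located minimum at B3LYP/6-31G(d)//B3LYP-D3(BJ)/def2-SVP in the gas phase. For the two sides it has a -0.9 kcal/mol reaction energy in electronic energy between the separate, relaxed molecules of the two sides at B3LYP/6-31G(d)//B3LYP-D3(BJ)/def2-SVP in the gas phase. Going from B3LYP-D3(BJ)/def2-SVP to B3LYP/6-31G(d)//B3LYP-D3(BJ)/def2-SVP, in electronic energy in the gas phase, moves the barrier, counted from the reactant at its lowest located minimum, by 0.5 kcal/mol, which counts as about the same.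

The second single point carries a barrier of 14.6 kcal/mol in electronic energy above the reactant at its lowest located minimum at B3LYP-D3(BJ)/6-31G(d)//B3LYP-D3(BJ)/def2-SVP in the gas phase. Its figure for the two sides is a -0.1 kcal/mol reaction energy in electronic energy between the separate, relaxed molecules of the two sides at B3LYP-D3(BJ)/6-31G(d)//B3LYP-D3(BJ)/def2-SVP in the gas phase. Going from B3LYP-D3(BJ)/def2-SVP to B3LYP-D3(BJ)/6-31G(d)//B3LYP-D3(BJ)/def2-SVP, in electronic energy in the gas phase, moves the barrier, counted from the reactant at its lowest located minimum, by 0.4 kcal/mol, which counts as about the same.

Next comes the single point that keeps the basis set of the optimisation. Here we read a barrier of 12.4 kcal/mol in electronic energy above the reactant at its lowest located minimum at PBE0-D3(BJ)/def2-SVP//B3LYP-D3(BJ)/def2-SVP in the gas phase. The two sides stand at a 0.3 kcal/mol reaction energy in electronic energy between the separate, relaxed molecules of the two sides at PBE0-D3(BJ)/def2-SVP//B3LYP-D3(BJ)/def2-SVP in the gas phase. Going from B3LYP-D3(BJ)/def2-SVP to PBE0-D3(BJ)/def2-SVP//B3LYP-D3(BJ)/def2-SVP, in electronic energy in the gas phase, lowers the barrier, counted from the reactant at its lowest located minimum, by 2.5 kcal/mol.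

Two levels remain, and they share a basis set. The first of this pair returns a barrier of 12.4 kcal/mol in electronic energy above the reactant at its lowest located minimum at M06-2X/def2-TZVP//B3LYP-D3(BJ)/def2-SVP in the gas phase. Alongside it we write a 0.1 kcal/mol reaction energy in electronic energy between the separate, relaxed molecules of the two sides at M06-2X/def2-TZVP//B3LYP-D3(BJ)/def2-SVP in the gas phase. Going from B3LYP-D3(BJ)/def2-SVP to M06-2X/def2-TZVP//B3LYP-D3(BJ)/def2-SVP, in electronic energy in the gas phase, lowers the barrier, counted from the reactant at its lowest located minimum, by 2.6 kcal/mol.

The final single point comes to a barrier of 13.9 kcal/mol in electronic energy above the reactant at its lowest located minimum at ωB97X-D/def2-TZVP//B3LYP-D3(BJ)/def2-SVP in the gas phase. On the board beside it goes a -0.2 kcal/mol reaction energy in electronic energy between the separate, relaxed molecules of the two sides at ωB97X-D/def2-TZVP//B3LYP-D3(BJ)/def2-SVP in the gas phase.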